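Notes to self, starting from the groups. The small partner is plain ketene, `[CH2:7]=[C:4]=O`: C7 is a methylene end carrying two hydrogens and nothing else, double-bonded to C4, and C4 is double-bonded to its own oxygen. That oxygen has no label and stays a carbonyl oxygen throughout. The other partner, `CC(=[C:2]=[O:1])C(C)C`, is also a ketene, with O1 double-bonded to C2. C2 has no substituent of its own. On its other side C2 is double-bonded to an unlabelled end carbon, and that carbon bears a methyl group and an isopropyl group. The two alkyl groups therefore stand next to a reacting atom, one bond out from C2, and neither sits on a reacting atom itself. The plain ketene brings no group beyond its two hydrogens.

In this step C7-C2 forms and C4-O1 forms, while C7-C4 drops to a single bond and C2-O1 drops to a single bond. Every heavy atom of both partners ends up in one product, `C/C(=[C:2]1\[CH2:7][C:4](=O)[O:1]1)C(C)C`. The ring of this product has four members. Going round it: C2, C7, C4, O1, and back to C2. C7 is now a ring methylene with its two hydrogens, sitting between C2 and C4. C4 keeps its carbonyl oxygen outside the ring. O1 is the ring oxygen, singly bonded to both C2 and C4. The unlabelled end carbon is still double-bonded to C2, so this double bond now runs out from the ring, and the methyl and isopropyl groups stay on that carbon, outside the ring.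

A card of this reaction's class is counted over 44 reactions that we have computed ourselves, each with a path that joins its two ends; each is, as drawn, a [2+2] cycloaddition of two ketenes to a 4-alkylidene beta-lactone (the diketene type); all of them pair ketene or a monosubstituted ketene with a disubstituted ketene, come from parent structures in which the group on the end carbon of one ketene and the second group, beside methyl, on the end carbon of the other are varied, and have 8 to 10 non-hydrogen atoms in all. At ωB97M-V/def2-TZVP//B3LYP-D3(BJ)/def2-SVP in the gas phase, all energies are electronic; a barrier counts from the separated molecules. Eight of ten barriers of the card lie between 9.5 kcal/mol and 20.2 kcal/mol; the median is 15.7 kcal/mol. The card's test on itself: each member is left out in turn and given the median of the others; the mean absolute error is 3.5 kcal/mol, and 43% of the estimates lie within two kcal/mol. For this reaction the estimate, the median of the other members, is 15.5 kcal/mol. Computed for this reaction itself, the barrier is 23.8 kcal/mol. Among the card's barriers this one lies over the upper end of the span that holds eight of ten. The estimate came out 8.3 kcal/mol too low, a miss larger than the card's mean error of 3.5 kcal/mol. At the saddle point, C7-C2: between 1.63 Å and 2.05 Å in eight of ten of the card's reactions, 1.92 Å by the card's estimate, 1.64 Å in the calculation; C4-O1: between 2.18 Å and 2.51 Å in eight of ten of the card's reactions, 2.42 Å by the card's estimate, 2.46 Å in the calculation. As judged by how far its bonds have changed, the saddle point is central.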